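`C[C:2]#[N+:3][CH2-:7].C[C:5]#[C:6]c1ccc(C#N)cc1`

C2-C5 and C7-C6 are the bonds that have to be made in `C[C:2]#[N+:3][CH2-:7].C[C:5]#[C:6]c1ccc(C#N)cc1>>C[C:2]1=[N:3][CH2:7][C:6](c2ccc(C#N)cc2)=[C:5]1C`, and none has to be broken outright. The step drawn here, read from left to right, is a 1,3-dipolar cycloaddition of a nitrile ylide to an alkyne.

What does the ylide offer at its reacting atoms? It is a chain of C2, N3 and C7, neutral overall. C2 carries a methyl group and a triple bond to N3. N3 bears the formal positive charge, and C7 is a methylene end with the formal negative charge.

What stands on the alkyne? Its triple bond lies between C5 and C6, and the alkyne has no charges. C5 carries a methyl group. C6 carries a benzene ring, and that ring has a cyano group para to C6.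

Which end of the ylide goes to which end of the alkyne? The methyl-bearing C2 goes to the methyl-bearing C5, and the methylene C7 goes to the aryl-bearing C6.

What is new in the product? It has a neutral five-membered ring of four carbons and one nitrogen.

C5-C6 drops to a double bond, now joining the methyl-bearing and aryl-bearing ring carbons. The link between C2 and the nitrogen, triple in the ylide, is a double bond in the ring. C7 is a ring methylene between N3 and C6. Neither C7 nor N3 carries a formal charge any more.

Counted from the complex of the two partners: electronic energies, gas phase, geometries from B3LYP-D3(BJ)/def2-SVP throughout. This step's barrier reads 11.0 kcal/mol at B3LYP-D3(BJ)/def2-SVP and 13.0 kcal/mol at ωB97M-V/def2-TZVP, a move by +2.0 kcal/mol. Computed alike, 61 steps of its class show a median move of +1.2 kcal/mol; eight of ten of those steps lie between +0.5 kcal/mol and +1.9 kcal/mol: this step lies over the upper end of that span. The barrier at ωB97M-V/def2-TZVP of a next step computed alike is estimated by its barrier at B3LYP-D3(BJ)/def2-SVP with the class's median added, give or take 0.7 kcal/mol: eight of ten or more of the steps counted came within the allowance. Before anything is added, this step's two barriers stand 2.0 kcal/mol apart; the median puts the sum at 12.2 kcal/mol, a distance of 0.8 kcal/mol: outside the allowance. This step is one of the 61 steps counted.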